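Exam question: for the step `Fc1cccc([N:4]=[N+:8]=[N-:3])c1.C[Se][CH:1]=[CH2:2]>>C[Se][C@@H:1]1[N:3]=[N:8][N:4](c2cccc(F)c2)[CH2:2]1`, how far does the barrier differ from one level of theory to the next?

The ring in which the bonds change has five reacting atoms at the saddle point: N3, N8 and N4 from the azide chain, C2 and C1 from the alkene. In the drawing, N4 is the nitrogen on the fluorinated benzene ring, N3 is the terminal nitrogen, and N8 stands between them. C1 carries the selenium with its methyl group, and C2 is the methylene end. N4-C2 forms between the substituted nitrogen and that methylene end. N3-C1 closes the ring at the carbon that carries selenium. C2-C1 drops to a single bond. N4-N8 drops to a single bond as well. As drawn, from left to right, this step is a 1,3-dipolar cycloaddition of an azide to an alkene.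

The saddle point and the minima on both sides were optimised at B3LYP-D3(BJ)/def2-SVP. Every other level in this answer is a single point on those structures. Three things are open. What does each other level do to the barrier? How high does the barrier stand at each level? And what reaction energy comes with each?

The setting, unless another is named: electronic energy, B3LYP-D3(BJ)/def2-SVP, the gas phase, with a barrier measured from the separated molecules.

The answer starts with the shifts, each counted from the level of the optimisation. The two levels that share a basis set with each other come at the head of the line. Going from B3LYP-D3(BJ)/def2-SVP to B3LYP/6-31G(d)//B3LYP-D3(BJ)/def2-SVP, in electronic energy in the gas phase, raises the barrier, counted from the separated molecules, by 4.5 kcal/mol. For its companion, going from B3LYP-D3(BJ)/def2-SVP to B3LYP-D3(BJ)/6-31G(d)//B3LYP-D3(BJ)/def2-SVP, in electronic energy in the gas phase, lowers the barrier, counted from the separated molecules, by 2.1 kcal/mol. Two levels remain, and they are taken in turn. Here, going from B3LYP-D3(BJ)/def2-SVP to ωB97M-V/def2-TZVP//B3LYP-D3(BJ)/def2-SVP, in electronic energy in the gas phase, raises the barrier, counted from the separated molecules, by 6.1 kcal/mol. And for the remaining one, going from B3LYP-D3(BJ)/def2-SVP to ωB97X-D/def2-SVP//B3LYP-D3(BJ)/def2-SVP, in electronic energy in the gas phase, raises the barrier, counted from the separated molecules, by 4.6 kcal/mol.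

With the shifts in hand, what are the barriers themselves, taken in the same order of levels? One set of structures, the saddle point and the minima on both sides as optimised at B3LYP-D3(BJ)/def2-SVP, gives a barrier in electronic energy above the separated molecules in the gas phase of 14.9 kcal/mol at B3LYP-D3(BJ)/def2-SVP, 19.4 kcal/mol at B3LYP/6-31G(d), 12.8 kcal/mol at B3LYP-D3(BJ)/6-31G(d), 21.0 kcal/mol at ωB97M-V/def2-TZVP and 19.5 kcal/mol at ωB97X-D/def2-SVP.

Now the other end of the path, the product side, in the same order with the level of the optimisation at the head. The calculation opens with a reaction energy that comes to -29.2 kcal/mol between the separate, relaxed molecules of the two sides, in electronic energy at B3LYP-D3(BJ)/def2-SVP in the gas phase. Next comes a reaction energy that comes to -24.2 kcal/mol between the separate, relaxed molecules of the two sides, in electronic energy at B3LYP/6-31G(d)//B3LYP-D3(BJ)/def2-SVP in the gas phase. Then stands a reaction energy that comes to -31.9 kcal/mol between the separate, relaxed molecules of the two sides, in electronic energy at B3LYP-D3(BJ)/6-31G(d)//B3LYP-D3(BJ)/def2-SVP in the gas phase. The fourth entry in the line is a reaction energy that comes to -31.4 kcal/mol between the separate, relaxed molecules of the two sides, in electronic energy at ωB97M-V/def2-TZVP//B3LYP-D3(BJ)/def2-SVP in the gas phase. The line closes with a reaction energy that comes to -35.1 kcal/mol between the separate, relaxed molecules of the two sides, in electronic energy at ωB97X-D/def2-SVP//B3LYP-D3(BJ)/def2-SVP in the gas phase.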